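`C[c:2]1[n:4][n:8][cH:10][n:3][n:11]1.CO/[CH:5]=[CH:7]/[N+](=O)[O-]>>CO[C@@H:5]1[C@:2]2(C)[N:4]=[N:8][C@@H:10]([N:3]=[N:11]2)[C@H:7]1[N+](=O)[O-]`

`C[c:2]1[n:4][n:8][cH:10][n:3][n:11]1.CC/[CH:5]=[CH:7]/[N+](=O)[O-]>>CC[C@H:5]1[C@@:2]2(C)[N:4]=[N:8][C@H:10]([N:3]=[N:11]2)[C@@H:7]1[N+](=O)[O-]`

The two reactions shown share their class: either one, taken from left to right as drawn, is a Diels-Alder reaction of an azine with an alkene or allene.

The two reactions differ in one group, the substituent on C5: a methoxy group in the methoxy member and an ethyl group in the ethyl member. The left-hand side of each reaction holds two molecules. One is a six-membered ring of C2, N4, N8, C10, N3 and N11, with a methyl group on C2 and a hydrogen on C10. The other is an alkene with a double bond between C5 and C7, a nitro group on C7 and the varied group on C5. The right-hand side holds one bicyclic molecule, with C2 and C10 as bridgeheads and three bridges between them: N4-N8, N11-N3 and C5-C7. Two bonds are new, C2-C5 and C10-C7. No bond breaks as drawn. C5-C7 drops to a single bond, as do C2-N4, C2-N11, N3-C10 and N8-C10. N4-N8 and N11-N3 each rise to a double bond. The varied group sits directly on C5, an atom whose bonds change: on the left-hand side C5 is an alkene carbon, and on the right-hand side it is a ring carbon bonded to C2 and C7.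

Reaction energies are ranked with their signs, the more negative being the lower, and not ranked at 1.0 kcal/mol or less apart; only the medium changes; the reaction energies stay electronic and at B3LYP-D3(BJ)/def2-SVP; for both members the reaction energy is taken between the separate, relaxed molecules of the two sides, right-hand side less left-hand side; structures are not part of the comparison: reactants and products are the gas-phase ones in both media.

The reaction energies in the gas phase are -11.9 kcal/mol (the methoxy member) and -18.2 kcal/mol (the ethyl member); the two differ by 6.3 kcal/mol, with the ethyl member the lower.

For the reaction energy in a conductor-like polarizable continuum model of acetonitrile the calculation returns -7.9 kcal/mol for the methoxy member and -15.3 kcal/mol for the ethyl member: the ethyl member is lower in reaction energy by 7.4 kcal/mol.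

The difference, the ethyl member's reaction energy less the methoxy member's, is itself a reaction energy: that of a formal exchange, the ethyl member's reaction run forwards and the methoxy member's run backwards.

On going from the gas phase to the conductor-like model of acetonitrile the reaction energy of the methoxy member shifts by +4.0 kcal/mol, the one of the ethyl member by +2.9 kcal/mol; with its sign, the difference is -6.3 kcal/mol before and -7.4 kcal/mol after the change, 1.1 kcal/mol apart.

For this class the count runs over 319 pairs, which draw on 277 reactions: the median sizes are 1.5 kcal/mol for the shift of a reaction energy and 0.7 kcal/mol for the change of a difference; in eight pairs out of ten the change stays at 1.3 kcal/mol or less; of 233 pairs with a lower member in the gas phase, that member is still the lower in the conductor-like model of acetonitrile in 207, the other one in none, and the call is too close in 26; the pairs counted for the class include this pair.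

For one more pair from the class, the difference in the gas phase serves as the estimate in the conductor-like model of acetonitrile, to within 1.3 kcal/mol eight times out of ten; the ranking is kept in 207 of 233 ranked pairs; one reaction energy alone shifts by 1.5 kcal/mol in the median, at least double the 0.7 kcal/mol of a difference; what is measured is the change of medium, not the error of the continuum model.

The rule, applied to this pair, misses by 1.1 kcal/mol, within the 1.3 kcal/mol allowed; the ethyl member stays the lower member, in the gas phase and in the conductor-like model of acetonitrile.

How often such an estimate holds was counted on some computed cases of the class; for further cases it may hold less often.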